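What bonds have to be made and broken in `C1CC1[N+:3](=[CH2:4])[O-:6].CN(C)[C:5]#[N:9]>>CN(C)[C:5]1=[N:9][CH2:4][N:3](C2CC2)[O:6]1`, and how high is the barrier?

As drawn, from left to right, this step is a 1,3-dipolar cycloaddition of a nitrone to a nitrile.

Two bonds have to be made. C4-N9 forms between the methylene carbon of the nitrone and the nitrogen of the nitrile, and O6-C5 forms between the nitrone oxygen and the nitrile carbon. As drawn, no bond is lost outright. C4-N3, the double bond of the nitrone, drops to a single bond. N9-C5, drawn as a triple bond, drops to a double bond. N3-O6 is drawn as a single bond on both sides of the arrow.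

Now take the molecules one at a time. The nitrone `[CH2:4]=[N+:3]([O-:6])C1CC1` has N3 at its centre, and N3 carries three partners: C4, a methylene end with two hydrogens; O6; and a cyclopropyl group, a three-membered carbon ring bound through one of its carbons. As drawn, N3 bears a positive formal charge and O6 a negative one. The nitrile `CN(C)[C:5]#[N:9]` brings C5 and N9 to the reaction. C5 bears a dimethylamino group, whose nitrogen carries two methyl groups, and N9 is the terminal atom, with nothing else attached.

The product `CN(C)[C:5]1=[N:9][CH2:4][N:3](C2CC2)[O:6]1` holds a new five-membered ring of C5, N9, C4, N3 and O6, and both formal charges are gone. In it, C5 keeps the dimethylamino group, N3 keeps the cyclopropyl group, and C4, still bearing two hydrogens, stands between N3 and N9.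

Barriers from the separated molecules, in electronic energy, in the gas phase, on geometries optimised at B3LYP-D3(BJ)/def2-SVP. From B3LYP/def2-SVP to B3LYP-D3(BJ)/def2-SVP this step's barrier goes from 15.9 kcal/mol to 9.4 kcal/mol: by -6.5 kcal/mol. Among the 49 steps of its class computed alike the median move is -6.4 kcal/mol; between -7.1 kcal/mol and -5.6 kcal/mol lie eight of ten: this step lies inside that span. What to allow for on a next step of this class computed alike: 0.8 kcal/mol around the barrier at B3LYP/def2-SVP with the class's median added, as in eight of ten or more of these steps. For this step too the sum came within the allowance: 9.5 kcal/mol, 0.1 kcal/mol from its barrier at B3LYP-D3(BJ)/def2-SVP; taken as it is, the barrier at B3LYP/def2-SVP misses that at B3LYP-D3(BJ)/def2-SVP by 6.5 kcal/mol; this step is itself among the 49 steps counted.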